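Which bonds have to be made and broken in `CC(=O)/[CH:4]=[CH:6]/[CH:3]=[CH2:8].FC(F)C[CH:9]=[O:7]>>CC(=O)[C@@H:4]1[CH:6]=[CH:3][CH2:8][C@H:9](CC(F)F)[O:7]1`? C8-C9 and C4-O7 are the new bonds. The drawn double bonds change place as well: C9-O7 drops to a single bond, as do C8-C3 and C6-C4, while C3-C6 rises to a double bond. Every atom of the two reactants stays in the product, whose six-membered ring runs through O7, C4, C6, C3, C8 and C9, with the acetyl group on C4 and the chain carrying the two fluorines on C9.

The step drawn here, read from left to right, is a hetero-Diels-Alder reaction of a diene with a heterodienophile.

What has to be known before any barrier for this step can be weighed? The structures it rests on, to begin with. The saddle point and the minima on both sides were optimised at B3LYP-D3(BJ)/def2-SVP. At the saddle point the reacting atoms form a ring of six atoms, and the arrangement is endo, with the acetyl carbonyl group s-cis to the C4-C6 double bond. Every other level here is a single point on those geometries. That leaves three questions open. How high is the barrier at the geometry's own level? What do the other levels give on the same structures? How far does each stand from the first?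

Unless something else is named, barriers are counted from the separated molecules and given in electronic energy, in the gas phase, at B3LYP-D3(BJ)/def2-SVP. The step has an 18.3 kcal/mol barrier above the separated molecules, in electronic energy at B3LYP-D3(BJ)/def2-SVP in the gas phase. With the basis set changed, the same structures carry a 23.6 kcal/mol barrier above the separated molecules, in electronic energy at B3LYP-D3(BJ)/def2-TZVP//B3LYP-D3(BJ)/def2-SVP in the gas phase. And the remaining level? There the step has a 21.7 kcal/mol barrier above the separated molecules, in electronic energy at ωB97X-D/def2-SVP//B3LYP-D3(BJ)/def2-SVP in the gas phase.

A sceptic also asks about the far end of the step, the product against the reactants. The geometry's own level assigns a reaction energy of -24.8 kcal/mol between the separate, relaxed molecules of the two sides, in electronic energy at B3LYP-D3(BJ)/def2-SVP in the gas phase. The changed basis set brings a reaction energy of -17.7 kcal/mol between the separate, relaxed molecules of the two sides, in electronic energy at B3LYP-D3(BJ)/def2-TZVP//B3LYP-D3(BJ)/def2-SVP in the gas phase. The remaining level brings a reaction energy of -30.9 kcal/mol between the separate, relaxed molecules of the two sides, in electronic energy at ωB97X-D/def2-SVP//B3LYP-D3(BJ)/def2-SVP in the gas phase.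

Now the last question, taken barrier by barrier and in the same order of levels. Going from B3LYP-D3(BJ)/def2-SVP to B3LYP-D3(BJ)/def2-TZVP//B3LYP-D3(BJ)/def2-SVP, in electronic energy in the gas phase, raises the barrier, counted from the separated molecules, by 5.3 kcal/mol. As for the remaining level, going from B3LYP-D3(BJ)/def2-SVP to ωB97X-D/def2-SVP//B3LYP-D3(BJ)/def2-SVP, in electronic energy in the gas phase, raises the barrier, counted from the separated molecules, by 3.4 kcal/mol. Outside that comparison, ωB97M-V/def2-TZVP, which benchmarks usually find more accurate, gives this step a barrier of 24.5 kcal/mol and a reaction energy of -26.7 kcal/mol on the same geometries.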